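Question: in the step `FC(F)(F)[C:4]#[N+:9][S-:1].N#CC/[N:2]=[CH:5]/c1ccccc1>>N#CC[N:2]1[C:4](C(F)(F)F)=[N:9][S:1][C@H:5]1c1ccccc1`, which bonds change, how far have they come at the transition state, and how high is the barrier?

Start from the frontier orbitals of the two molecules, where partner A is `FC(F)(F)[C:4]#[N+:9][S-:1]`, which bears S1, C4 and N9, and partner B is `N#CC/[N:2]=[CH:5]/c1ccccc1`, which bears N2 and C5. For partner A, the calculation places the HOMO of partner A at -6.9 eV at B3LYP-D3(BJ)/def2-SVP and the LUMO of partner A at -1.7 eV at B3LYP-D3(BJ)/def2-SVP. Partner B has the HOMO of partner B at -7.1 eV at B3LYP-D3(BJ)/def2-SVP and the LUMO of partner B at -1.9 eV at B3LYP-D3(BJ)/def2-SVP. Which HOMO and LUMO pairing lies closer? The gap from the HOMO of partner A to the LUMO of partner B at B3LYP-D3(BJ)/def2-SVP, 5.1 eV, is smaller than the gap from the HOMO of partner B to the LUMO of partner A at B3LYP-D3(BJ)/def2-SVP, 5.5 eV.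

As drawn, from left to right, this step is a 1,3-dipolar cycloaddition of a nitrile sulfide to an imine.

Now the structures. In partner A, C4 carries the trifluoromethyl group and is triple-bonded to N9, which bears a formal positive charge. N9 is joined to S1, which bears a formal negative charge. In partner B, N2 is double-bonded to C5. C5 carries a phenyl group and one hydrogen, and N2 carries a methylene group that ends in a cyano group. Two bonds form: C4-N2 and S1-C5. N2-C5 drops to a single bond. As drawn, the triple bond C4-N9 becomes a double bond.

The drawn product holds a ring of five atoms.

The charges are IAO charges and the bond orders are of Wiberg's kind, in the IAO basis, at B3LYP-D3(BJ)/def2-SVP. How long are the two new bonds at the transition state, how far has each come, and which partner gives electrons?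

The optimised saddle point has 2.04 Å for C4-N2 and 3.02 Å for S1-C5 at the transition state. Next to these stand C4-N2 measuring 1.39 Å at the product end of the path and S1-C5 measuring 1.87 Å. The new bonds appear with C4-N2 with a bond order of 0.32 at the transition state and S1-C5 with a bond order of 0.15. The two multiple bonds of the partners appear with C4-N9 with a bond order of 2.16 and N2-C5 with a bond order of 1.65. In terms of progress, C4-N2 has made 27% of its change in bond order, and S1-C5 has made 15% of its change in bond order. On average the two forming bonds stand at 21% of their change in bond order, and the transition state is early. For the electrons, partner B has given up 0.09 e of charge at the transition state, and partner A has taken up 0.09 e of charge at the transition state.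

What does it cost to bend each partner into shape? Unless something else is named, an energy here is an electronic energy at ωB97M-V/def2-TZVP on geometries from B3LYP-D3(BJ)/def2-SVP in the gas phase, and a barrier is counted from the complex of the two partners. Partner A needs 11.1 kcal/mol of electronic energy to distort partner A into its transition-state shape at B3LYP-D3(BJ)/def2-SVP in the gas phase. Partner B needs 2.3 kcal/mol of electronic energy to distort partner B into its transition-state shape at B3LYP-D3(BJ)/def2-SVP in the gas phase. Against these costs stands an electronic interaction energy of -19.1 kcal/mol between the two distorted partners at the transition state at B3LYP-D3(BJ)/def2-SVP in the gas phase.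

How high is the barrier? The step has a 9.9 kcal/mol barrier in electronic energy above the complex of the two partners at ωB97M-V/def2-TZVP//B3LYP-D3(BJ)/def2-SVP in the gas phase.

Where does the step end? The path closes with a -45.2 kcal/mol reaction energy in electronic energy between the minima at the two ends of the path at ωB97M-V/def2-TZVP//B3LYP-D3(BJ)/def2-SVP in the gas phase.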